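In the acyl azide `CC(C)C[C@@H:1](C)[C:6](=O)[N:7]=[N+:9]=[N-:5]` the stereocentre C1 carries a methyl group, an isobutyl group and a hydrogen, and it is bonded to the carbonyl carbon C6. C6 bears the carbonyl oxygen and the azide nitrogen N7, which continues through N9 to the terminal N5. The labelled reaction is `CC(C)C[C@@H:1](C)[C:6](=O)[N:7]=[N+:9]=[N-:5]>>CC(C)C[C@@H:1](C)[N:7]=[C:6]=O.[N:9]#[N:5]`. On the product side stand the isocyanate `CC(C)C[C@@H:1](C)[N:7]=[C:6]=O` and dinitrogen `[N:9]#[N:5]`. Reading one side against the other, C1-N7 forms, C1-C6 breaks and N7-N9 breaks, while C6-N7, drawn single in the azide, rises to a double bond and N9-N5, drawn double, rises to a triple bond. The alkyl group thus passes from carbon to the neighbouring nitrogen in the same step in which dinitrogen leaves. How high is the saddle point of this step, and how does the answer depend on the level at which the energy is evaluated? The convention comes before any number: the level is B3LYP-D3(BJ)/def2-SVP in the gas phase and the energies are given in electronic energy, unless something else is named; a barrier is counted from the reactant at its lowest located minimum. The saddle point and the minima on both sides were optimised at that level alone, and each other level is a single point on those structures. The shifts come in the order of the names of the levels, beginning with the same functional in another basis set: in electronic energy in the gas phase, the change from B3LYP-D3(BJ)/def2-SVP to B3LYP-D3(BJ)/def2-TZVP//B3LYP-D3(BJ)/def2-SVP lowers the barrier, counted from the reactant at its lowest located minimum, by 5.4 kcal/mol. For the next pair of levels, in electronic energy in the gas phase, the change from B3LYP-D3(BJ)/def2-SVP to M06-2X/6-31G(d)//B3LYP-D3(BJ)/def2-SVP lowers the barrier, counted from the reactant at its lowest located minimum, by 3.3 kcal/mol. Likewise, in electronic energy in the gas phase, the change from B3LYP-D3(BJ)/def2-SVP to M06-2X/def2-TZVP//B3LYP-D3(BJ)/def2-SVP lowers the barrier, counted from the reactant at its lowest located minimum, by 4.2 kcal/mol. Two range-separated levels remain, and for one of them in electronic energy in the gas phase, the change from B3LYP-D3(BJ)/def2-SVP to ωB97M-V/def2-TZVP//B3LYP-D3(BJ)/def2-SVP lowers the barrier, counted from the reactant at its lowest located minimum, by 7.9 kcal/mol. For the other, in electronic energy in the gas phase, the change from B3LYP-D3(BJ)/def2-SVP to ωB97X-D/6-311+G(d,p)//B3LYP-D3(BJ)/def2-SVP lowers the barrier, counted from the reactant at its lowest located minimum, by 3.7 kcal/mol. What, then, are the barriers themselves? In the same order of levels, with the saddle point and the minima on both sides kept as optimised at B3LYP-D3(BJ)/def2-SVP, the barrier in electronic energy above the reactant at its lowest located minimum in the gas phase comes to 33.7 kcal/mol at B3LYP-D3(BJ)/def2-SVP, 28.3 kcal/mol at B3LYP-D3(BJ)/def2-TZVP, 30.4 kcal/mol at M06-2X/6-31G(d), 29.5 kcal/mol at M06-2X/def2-TZVP, 25.8 kcal/mol at ωB97M-V/def2-TZVP and 30.0 kcal/mol at ωB97X-D/6-311+G(d,p).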